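The reaction `O=C(C[CH2:3][c:2]1[n:7][o:9][c:8](=O)[o:6]1)C(F)(F)F>>O=C(C[CH2:3][N:7]=[C:2]=[O:6])C(F)(F)F.O=[C:8]=[O:9]` asks for one new bond and three broken ones: C3-N7 forms, C3-C2 breaks, N7-O9 breaks and C8-O6 breaks.

What does the reactant offer? In `O=C(C[CH2:3][c:2]1[n:7][o:9][c:8](=O)[o:6]1)C(F)(F)F` a five-membered ring runs through C2, N7, O9, C8 and O6 and back to C2. C8 bears an exocyclic carbonyl oxygen, and C2 bears the side chain through its methylene carbon C3. Another methylene group links C3 to a ketone carbon, and that carbon carries a trifluoromethyl group.

Which atoms leave? C8 keeps its carbonyl oxygen and takes O9 with it, and these three atoms depart as carbon dioxide, `O=[C:8]=[O:9]`. O9-C8 rises to a double bond, so C8 ends with two double bonds to oxygen.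

What stays behind? C2, O6 and N7 remain in `[O:6]=[C:2]=[N:7][CH2:3]CC(=O)C(F)(F)F`, where they make up an isocyanate group with C2 in the middle. C2-O6 rises to a double bond. C3 now stands on N7, and N7 links the side chain to C2. Neither product holds a ring.

Does the rest of the molecule take part? The ketone carbon, its oxygen, the trifluoromethyl group and the other methylene group carry no label, and none of their bonds stands among those that change. All the changes named so far belong to the same step.

No structure was relaxed in a solvent: each number there rests on single points at the gas-phase geometries and is set against the gas phase; energies are electronic, at B3LYP-D3(BJ)/def2-SVP, the barrier counted from the minimum at the reactant end of the path; 0.5 kcal/mol or less counts as about the same.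

For this step the calculation finds a barrier of 38.3 kcal/mol in the gas phase.

With the conductor-like model, acetonitrile raises the barrier by 1.8 kcal/mol; toluene raises it by 0.9 kcal/mol.

With SMD, acetonitrile raises the barrier by 1.9 kcal/mol; toluene raises it by 1.0 kcal/mol.

For each solvent the two continuum models, the conductor-like one and SMD, give barriers within 0.5 kcal/mol of each other.

Charges are IAO charges.

The labelled atoms are C3, the methylene carbon of the side chain, and C2, N7, O9, C8 and O6 of the ring as drawn; at them C3-N7 forms, C3-C2 breaks, N7-O9 breaks, C8-O6 breaks, C2-O6 rises to a double bond and O9-C8 rises to a double bond.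

At the transition state the labelled atoms bear 0.37 e more charge, signs aside, than at the reactant end of the path.

Of every 100 steps computed alike whose labelled atoms bear over 0.10 e more charge, signs aside, at the transition state, acetonitrile in the conductor-like model lowers the barrier in 64, leaves it about the same in 21 and raises it in 15: this step is one of the 15 with the higher barrier; in SMD acetonitrile raises this step's barrier.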